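`CC(C)(C)O[C:8]1=[CH:9][CH2:1][N:7]=[N:2][C@H:4]1C>>CC(C)(C)O/[C:8](=[CH:4]\C)[CH:9]=[CH2:1].[N:2]#[N:7]`

`C[C@@H:4]1[N:2]=[N:7][CH2:1][CH:9]=[C:8]1Cl>>C/[CH:4]=[C:8](\Cl)[CH:9]=[CH2:1].[N:2]#[N:7]`

Each of the two reactions drawn here, read from left to right, is a retro-Diels-Alder loss of dinitrogen from a 3,6-dihydropyridazine to a diene.

Both reactions start from the same six-membered ring, and the same bonds change in it. The ring holds four carbons and two nitrogens, running C4, N2, N7, C1, C9, C8 and closing back on C4. N2 and N7 sit side by side, joined by a double bond, and C8-C9 is the ring's carbon-carbon double bond. C1 is a plain methylene, and C4 bears a methyl group and a hydrogen. Two bonds break, C4-N2 and C1-N7, and these are the two links that hold the nitrogen pair in the ring. N7-N2 rises to a triple bond. C8-C9 drops to a single bond, and C4-C8 and C9-C1 each rise to a double bond. The one group that is changed stands on C8: a tert-butoxy group, attached through its oxygen, in the tert-butoxy member, and a chlorine atom in the chloro member. C8 keeps that group throughout. It is the ring atom next to C4, which loses its bond to N2, and two atoms along the ring from C1. Each member gives dinitrogen and an open-chain diene, with C1 as the terminal methylene, C9 and C8 in the middle, C4 at the other end bearing the methyl group, and the changed group on C8.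

The two barriers have the same kind of zero: the reactant at its lowest located minimum; the geometries come from B3LYP-D3(BJ)/def2-SVP for both kinds of energy, the harmonic frequencies from the same level; the barriers are given at B3LYP-D3(BJ)/def2-SVP, in the gas phase, all of them; a gap is called only where it is larger than 1.0 kcal/mol; for the free energies every molecule counts as an ideal gas at 1 atm and 298.15 K.

The tert-butoxy member comes to a barrier of 9.9 kcal/mol in electronic energy, the chloro member to one of 8.3 kcal/mol; the gap is 1.6 kcal/mol, and the lower barrier is the chloro member's.

The barriers in free energy are 7.7 kcal/mol for the tert-butoxy member and 6.4 kcal/mol for the chloro member, a gap of 1.3 kcal/mol with the chloro member as the lower.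

With the change of the kind of energy the tert-butoxy member's barrier moves by -2.2 kcal/mol and the chloro member's by -1.9 kcal/mol: the gap (the chloro member's barrier less the tert-butoxy member's) goes from -1.6 kcal/mol to -1.3 kcal/mol and so moves by 0.3 kcal/mol.

Across 315 counted pairs of 253 reactions in this class, a gap moves by 0.4 kcal/mol in the median where a barrier moves by 1.8 kcal/mol (sizes alone), and by 0.7 kcal/mol or less in eight pairs of ten; the order that is called in electronic energy, in 144 pairs, stands in free energy in 120, is turned round in none and is too close to call in 24; this pair is among those counted.

When a further pair of the class is taken up, what the gap is in electronic energy serves as the estimate in free energy, and eight of ten stay within 0.7 kcal/mol of that; a barrier by itself moves by 1.8 kcal/mol in the median, at least twice as far as a gap (0.4 kcal/mol); these numbers are on the change of the kind of energy alone, not on how true the harmonic treatment is.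

This pair's own move of the gap, 0.3 kcal/mol, lies within the 0.7 kcal/mol that covers eight cases of ten; and the order stands: the lower barrier is the chloro member's in electronic energy and in free energy.

How often such an estimate holds was counted on some computed cases of the class; for further cases it may hold less often.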